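The nitrone `C/[N+:9]([O-:7])=[CH:6]/C1CC1` and the alkyne `c1coc([C:1]#[CH:2])c1` stand at the start of two paths, and what differs between the paths is which alkyne carbon meets which end of the nitrone. In the nitrone, C6 carries the cyclopropyl group and a hydrogen and is double-bonded to N9; N9 carries the methyl group and the formally negative oxygen O7. In the alkyne, C1 carries the furan ring and C2 carries a hydrogen. On the substituted carbon at oxygen path, `C/[N+:9]([O-:7])=[CH:6]/C1CC1.c1coc([C:1]#[CH:2])c1>>C[N:9]1[O:7][C:1](c2ccco2)=[CH:2][C@H:6]1C1CC1`, C6-C2 forms and O7-C1 forms, giving `CN1OC(c2ccco2)=C[C@H]1C1CC1`, with the furan ring on the carbon bonded to oxygen. On the substituted carbon at carbon path, `C/[N+:9]([O-:7])=[CH:6]/C1CC1.c1coc([C:1]#[CH:2])c1>>C[N:9]1[O:7][CH:2]=[C:1](c2ccco2)[C@H:6]1C1CC1`, C6-C1 forms and O7-C2 forms, giving `C[N:9]1[O:7][CH:2]=[C:1](c2ccco2)[C@H:6]1C1CC1`, with the furan ring on the carbon bonded to C6. Each product holds a five-membered ring made of N9, O7, C1, C2 and C6. In each product, C6-N9 drops to a single bond, and the triple bond between C1 and C2 is drawn as a double bond. The two products share their atoms and differ in how these are connected.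

The bonds and atoms are tracked here by two measures: bond orders are Wiberg bond orders in the IAO basis and charges are IAO charges, at B3LYP-D3(BJ)/def2-SVP. Three questions are open. How far have the new bonds come at each transition state? What barrier does each path have? And what sets the two transition states apart?

Each transition state has the reacting atoms in a ring of five atoms. The two new bonds of the substituted carbon at oxygen path are the place to begin. There, C6-C2 has made 37% of its change in bond order at the transition state of the substituted carbon at oxygen path, and O7-C1 has made 23% of its change in bond order. The other pair of bonds comes next, with the alkyne carbons exchanged: C6-C1 has made 29% of its change in bond order at the transition state of the substituted carbon at carbon path, and O7-C2 has made 33% of its change in bond order.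

The energies of these two saddle points come next, and energies are given in electronic energy at ωB97M-V/def2-TZVP//B3LYP-D3(BJ)/def2-SVP in the gas phase and a barrier is counted from the separated molecules, unless something else is named. Both barriers enter in one comparison: from the substituted carbon at oxygen path to the substituted carbon at carbon path the barrier in electronic energy above the separated molecules at ωB97M-V/def2-TZVP//B3LYP-D3(BJ)/def2-SVP in the gas phase goes down by 3.4 kcal/mol, from 13.5 kcal/mol to 10.1 kcal/mol. With both numbers in place, the substituted carbon at carbon path is favoured over the substituted carbon at oxygen path, of the paths computed. The products offer a second comparison, between the two ends of the paths: the reaction energy in electronic energy between the separate, relaxed molecules of the two sides at ωB97M-V/def2-TZVP//B3LYP-D3(BJ)/def2-SVP in the gas phase on the substituted carbon at oxygen path, -52.1 kcal/mol, and that on the substituted carbon at carbon path, -52.5 kcal/mol, are about the same.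

What, then, distinguishes the saddle points themselves? The position along the paths is one question, and in the calculation the transition state is early in both paths. The balance of the new bonds is another, and for the second transition state at the transition state of the substituted carbon at carbon path, O7-C2 and C6-C1 are about equally far along.

The charges are the remaining question. Atom C6 meets a different alkyne carbon on each path, and the charge on C6 at the transition state of the substituted carbon at oxygen path, -0.02 e, and that at the transition state of the substituted carbon at carbon path, -0.01 e, are about the same. Oxygen O7 carries -0.44 e on O7 at the transition state of the substituted carbon at oxygen path, and beside it stands -0.42 e on O7 at the transition state of the substituted carbon at carbon path. The alkyne carbons of the structure with O7 meeting C1 carry -0.02 e on C1 at the transition state of the substituted carbon at oxygen path and -0.24 e on C2. In the structure with O7 meeting C2, the same two atoms carry -0.14 e on C1 at the transition state of the substituted carbon at carbon path and -0.14 e on C2.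

Beside the gap given above stands a second pair of barriers: the barrier in electronic energy above the separated molecules at B3LYP-D3(BJ)/def2-SVP in the gas phase on the substituted carbon at carbon path, 5.2 kcal/mol, is lower than that on the substituted carbon at oxygen path, 8.4 kcal/mol.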